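`C1CCC(C[C:2](=[O:1])[CH2:3][SiH3:6])C1>>C1CCC(C[C:2]([O:1][SiH3:6])=[CH2:3])C1`

`COC(=O)CC[C:2](=[O:1])[CH2:3][SiH3:6]>>COC(=O)CC[C:2]([O:1][SiH3:6])=[CH2:3]`

Taken from left to right as drawn, each of the two reactions is a 1,3-shift of a silyl group from carbon to oxygen.

The single change between the two structures is one group: a cyclopentyl group in the cyclopentyl member, a (methoxycarbonyl)methyl group in the (methoxycarbonyl)methyl member. On the left-hand side of each reaction stands a ketone: C2 is the carbonyl carbon with its oxygen O1, and the neighbouring methylene carbon C3 bears the silyl group, whose silicon is Si6. On the right-hand side stands a silyl enol ether, with Si6 on O1 and C3 as a methylene end on C2. The right-hand side has the Si6-O1 bond, which the left-hand side lacks, and the Si6-C3 bond is gone. C3-C2 rises to a double bond, and C2-O1 drops to a single bond. On both sides C2 also carries another methylene carbon, which bears no label, and the changed group is bonded to that carbon. The group therefore sits further off, one carbon away from C2. In the cyclopentyl member a carbon of the five-membered ring is the point of attachment. In the (methoxycarbonyl)methyl member a methylene carbon is the point of attachment, and it carries the ester group.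

What is compared throughout is the electronic reaction energy in the gas phase; either member's reaction energy is a difference between the reactant and the product, each at its lowest located minimum: right-hand side less left-hand side; the same structures, those optimised at B3LYP-D3(BJ)/def2-SVP, are used at both levels; which member has the lower, that is the more negative, reaction energy is said only for differences above 1.0 kcal/mol.

The reaction energies at B3LYP-D3(BJ)/def2-SVP are -4.9 kcal/mol (the cyclopentyl member) and -3.9 kcal/mol (the (methoxycarbonyl)methyl member), 1.0 kcal/mol from each other: no lower member is named.

Taken at ωB97M-V/def2-TZVP, the reaction energy is -7.2 kcal/mol in the cyclopentyl member's case and -6.0 kcal/mol in the (methoxycarbonyl)methyl member's: the cyclopentyl member is lower in reaction energy by 1.2 kcal/mol.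

The difference, the (methoxycarbonyl)methyl member's reaction energy less the cyclopentyl member's, is what a formal exchange would cost or give: the (methoxycarbonyl)methyl member's reaction forwards together with the cyclopentyl member's backwards.

The step from B3LYP-D3(BJ)/def2-SVP to ωB97M-V/def2-TZVP changes the reaction energy of the cyclopentyl member by -2.3 kcal/mol and that of the (methoxycarbonyl)methyl member by -2.1 kcal/mol; that takes the difference from +1.0 kcal/mol to +1.2 kcal/mol: a change of 0.2 kcal/mol.

The count for this class covers 196 pairs built from 185 reactions: 0.6 kcal/mol is the median size of a difference's change, 1.6 kcal/mol that of a reaction energy's shift; in eight pairs out of ten the change is 1.2 kcal/mol or less; a lower member is named at B3LYP-D3(BJ)/def2-SVP in 145 pairs; at ωB97M-V/def2-TZVP that member stays lower in 129, gives way in none, and the call is too close in 16; this pair is one of the pairs counted for the class.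

For a pair of the class that was not counted, take the difference as it stands at B3LYP-D3(BJ)/def2-SVP and use that value at ωB97M-V/def2-TZVP: eight pairs out of ten stay within 1.2 kcal/mol; the ranking is kept in 129 of 145 ranked pairs; one reaction energy alone shifts by 1.6 kcal/mol in the median, at least double the 0.6 kcal/mol of a difference; agreement between the two settings is counted; the accuracy of either level is a separate matter.

This pair's own difference changes by 0.2 kcal/mol between the two settings, within the rule's 1.2 kcal/mol; the call is too close at B3LYP-D3(BJ)/def2-SVP; at ωB97M-V/def2-TZVP the lower reaction energy belongs to the cyclopentyl member.

How often such an estimate holds was counted on some computed cases of the class; for further cases it may hold less often.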